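In `c1cc([C:4](/[CH:7]=[CH:1]/COC[CH:3]=[CH2:2])=[CH2:8])ccn1>>c1cc([C:4]2=[CH:7][C@H:1]3COC[C@H:3]3[CH2:2][CH2:8]2)ccn1`, the bonds to be made are C1-C3 and C8-C2, and the bonds to be lost are the double bonds C1-C7, C4-C8 and C3-C2, each of which drops to a single bond. As drawn, from left to right, this step is an intramolecular Diels-Alder reaction. C7-C4, drawn single in the reactant, rises to a double bond.

The reactant is one open-chain ether. C8 is a methylene end of the chain, double-bonded to C4. C4 carries a pyridine ring, attached through the ring carbon opposite the nitrogen, and is joined to C7, which bears one hydrogen. C7 is double-bonded to C1, and that double bond is drawn trans. C1 carries one hydrogen and a methylene group, which leads through the ether oxygen and a further methylene group to C3. C3 bears one hydrogen and is double-bonded to C2, the other methylene end of the chain.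

The product is bicyclic. Its carbocycle consists of C1, C3, C2, C8, C4 and C7, six carbons in all, and C7-C4 is the one double bond in that ring. Its second ring has five members: C1, C3, the two methylene carbons of the tether and the oxygen. The two rings share the bond C1-C3. C1 and C3 each carry one hydrogen and are drawn as stereocentres, and C2 and C8 are now adjacent ring methylene groups.

All energies are electronic energies in the gas phase; the geometries come from B3LYP-D3(BJ)/def2-SVP and stay the same at both levels; reaction energies are differences between the reactant and the product, each at its lowest located minimum. At B3LYP/def2-SVP this step's reaction energy is -36.2 kcal/mol; at B3LYP-D3(BJ)/def2-SVP it is -39.6 kcal/mol, a shift of -3.4 kcal/mol. Within the class, over 360 counted steps, the median shift is -5.7 kcal/mol and eight of ten fall between -7.7 kcal/mol and -2.5 kcal/mol; among those counted, this step lies inside that span. As to a further step of the class, take 5.7 kcal/mol off the value at B3LYP/def2-SVP, and the result estimates its reaction energy at B3LYP-D3(BJ)/def2-SVP; the margin is 3.2 kcal/mol (how far the span above reaches from its median); it is the shift's spread that the margin measures: how near either level comes to the true value is another matter. On this step: -36.2 kcal/mol less 5.7 kcal/mol gives -41.9 kcal/mol; at B3LYP-D3(BJ)/def2-SVP the calculation gives -39.6 kcal/mol; 2.3 kcal/mol apart, inside the margin.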